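Before any barrier is believed, the drawing has to be read: `C[Si](C)(C)O/[CH:2]=[CH:9]/[CH:4]=[CH2:7].FC[CH:1]=[O:3]>>C[Si](C)(C)O[C@@H:2]1[CH:9]=[CH:4][CH2:7][O:3][C@H:1]1CF`. C2 carries the trimethylsilyloxy group and stands at one end of the diene; C9 and C4 are its inner carbons, and C7 is the unsubstituted methylene end. C1 is the aldehyde carbon, double-bonded to O3, and it bears the fluoromethyl group. What has to change? Two bonds form, C2-C1 and C7-O3, and the product as drawn contains a six-membered ring. C9-C4 rises to a double bond, while C2-C9, C4-C7 and C1-O3 each drop to a single bond. The step drawn here, read from left to right, is a hetero-Diels-Alder reaction of a diene with a heterodienophile.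

Where was the saddle point found? It was optimised, along with the minima on both sides, at B3LYP-D3(BJ)/def2-SVP in gas phase. There the reacting atoms form a ring of six atoms, and the shape is exo. Every other level here is a single point on those geometries. A sceptic now has three questions. How high is the barrier at the level of the optimisation? What does each other level give? How far does each value lie from the first one?

Unless something else is named, an energy here is an electronic energy at B3LYP-D3(BJ)/def2-SVP in the gas phase and a barrier is counted from the separated molecules. Taken at the level of the optimisation, the step faces a barrier that comes to 19.4 kcal/mol above the separated molecules, in electronic energy at B3LYP-D3(BJ)/def2-SVP in the gas phase. What does a change of both functional and basis set give? On those same geometries the step faces a barrier that comes to 23.1 kcal/mol above the separated molecules, in electronic energy at PBE0-D3(BJ)/def2-TZVP//B3LYP-D3(BJ)/def2-SVP in the gas phase. What comes from a third functional, on the basis set of the optimisation? The calculation has a barrier that comes to 24.1 kcal/mol above the separated molecules, in electronic energy at ωB97X-D/def2-SVP//B3LYP-D3(BJ)/def2-SVP in the gas phase. And that functional on a different basis set? Here there stands a barrier that comes to 27.7 kcal/mol above the separated molecules, in electronic energy at ωB97X-D/6-311+G(d,p)//B3LYP-D3(BJ)/def2-SVP in the gas phase.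

Now the other end of the path. Where does the product lie against the separated reactants at each level? From the level of the optimisation comes a reaction energy that comes to -26.8 kcal/mol between the separate, relaxed molecules of the two sides, in electronic energy at B3LYP-D3(BJ)/def2-SVP in the gas phase. On those same geometries, the next level gives a reaction energy that comes to -28.4 kcal/mol between the separate, relaxed molecules of the two sides, in electronic energy at PBE0-D3(BJ)/def2-TZVP//B3LYP-D3(BJ)/def2-SVP in the gas phase. Then there is a reaction energy that comes to -31.7 kcal/mol between the separate, relaxed molecules of the two sides, in electronic energy at ωB97X-D/def2-SVP//B3LYP-D3(BJ)/def2-SVP in the gas phase. The series closes with a reaction energy that comes to -26.1 kcal/mol between the separate, relaxed molecules of the two sides, in electronic energy at ωB97X-D/6-311+G(d,p)//B3LYP-D3(BJ)/def2-SVP in the gas phase.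

That leaves the third question, asked of the barriers alone. How large is each gap? Taking the levels in the same order, with B3LYP-D3(BJ)/def2-SVP as the reference, PBE0-D3(BJ)/def2-TZVP//B3LYP-D3(BJ)/def2-SVP gives a barrier, counted from the separated molecules, that is 3.7 kcal/mol higher, in electronic energy in the gas phase. For the next one, with B3LYP-D3(BJ)/def2-SVP as the reference, ωB97X-D/def2-SVP//B3LYP-D3(BJ)/def2-SVP gives a barrier, counted from the separated molecules, that is 4.7 kcal/mol higher, in electronic energy in the gas phase. And for the remaining one, with B3LYP-D3(BJ)/def2-SVP as the reference, ωB97X-D/6-311+G(d,p)//B3LYP-D3(BJ)/def2-SVP gives a barrier, counted from the separated molecules, that is 8.3 kcal/mol higher, in electronic energy in the gas phase.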